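`[CH2:7]=[NH+:5][CH2-:8].[NH2+]=[CH:4][NH-:2]`

The bonds change within a ring of five atoms: N2, C4, C7, N5 and C8. Three of these atoms come from `[CH2:7]=[NH+:5][CH2-:8]`, in which the central N5 carries a formal positive charge and a hydrogen, is drawn with a double bond to the methylene carbon C7, and is joined by a single bond to the methylene carbon C8, which carries the formal negative charge. The other two come from `[NH2+]=[CH:4][NH-:2]`, where C4 is bonded to the negatively charged N2 on one side and, by a drawn double bond, to an unlabelled cationic nitrogen on the other. That unlabelled nitrogen stays outside the ring. The product is `N[CH:4]1[NH:2][CH2:8][NH:5][CH2:7]1`, a saturated five-membered ring with two ring nitrogens and an amino group on C4.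

Comparison of the drawn structures gives the list of events. C8-N2 forms, linking the carbanionic end of the three-atom partner to the anionic nitrogen of the other partner as drawn. C4-C7 forms, linking the two remaining ends. In the product every ring bond is drawn single and no atom bears a formal charge, so C7-N5 drops to a single bond, as does the drawn double bond from C4 to the unlabelled nitrogen. The whole reaction is `[CH2:7]=[NH+:5][CH2-:8].[NH2+]=[CH:4][NH-:2]>>N[CH:4]1[NH:2][CH2:8][NH:5][CH2:7]1`.

Several things are open. How many stages does the path have? Where on it does the transition state lie, and how high? How long are the two new bonds at that place, and how long are they at the product end of the path?

Two conventions are needed for the answers. For energies, barriers are counted from the complex of the two partners; unless something else is named they are given in electronic energy, in the gas phase, at B3LYP-D3(BJ)/def2-SVP. For bonding, bond orders are Wiberg bond orders in the IAO basis.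

As to the number of stages, the calculation finds that the path has a single stage. The place to look at next is the top of this path, and there the two contacts across the gap between the partners, from C8 to N2 and from C4 to C7. The calculation gives that at 46% of the stretch of the path in which the bonds change the electronic energy at B3LYP-D3(BJ)/def2-SVP in the gas phase is 12.9 kcal/mol above the complex of the two partners, with C8-N2 at 2.35 Å (bond order 0.27), C4-C7 at 2.25 Å (0.34). This is the saddle point itself: the transition state lies at 46% of the stretch of the path in which the bonds change. As for its character, judged by how far the bond changes have come, the transition state is early. The height of the climb comes out as a barrier of 12.9 kcal/mol in electronic energy above the complex of the two partners at B3LYP-D3(BJ)/def2-SVP in the gas phase. A single-point energy on the same geometry gives a barrier of 11.5 kcal/mol in electronic energy above the complex of the two partners at ωB97M-V/def2-TZVP//B3LYP-D3(BJ)/def2-SVP in the gas phase.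

How far along the path does each new bond reach the middle of its change? By the calculation, C8-N2 is half changed at 61% of the stretch of the path in which the bonds change, and C4-C7 is half changed at 54% of that stretch.

What remains is the product end, where the ring atoms are the same five and the quantities to read are again the energy and the two new ring bonds. The calculation gives that at 99% of the stretch of the path in which the bonds change the electronic energy at B3LYP-D3(BJ)/def2-SVP in the gas phase is -32.1 kcal/mol above the complex of the two partners, with C8-N2 at 1.67 Å (bond order 0.89), C4-C7 at 1.59 Å (0.94).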